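Look at the drawing with me, and at what sits on and next to the reacting atoms: `CN1[CH2:6][CH:7]=[C:2](c2cccnc2)[CH2:4]1>>Cn1[cH:6][cH:7][c:2](-c2cccnc2)[cH:4]1.[H][H]`. As drawn, from left to right, this step is a loss of dihydrogen from a five-membered ring (a 1,4-elimination across the ring).

Which groups do you find there? C6 and C4 are the two methylene carbons of the ring, and each is bonded to the ring nitrogen, which carries a methyl group. C6 holds H6 and C4 holds H4. Next to C4 stands C2, the ring carbon that bears the pyridine ring; next to C6 stands C7, which bears one hydrogen. C7 and C2 share the one double bond of the ring. What is the left side, then? A single molecule: a partly saturated ring of one nitrogen and four carbons, with the pyridine ring as its substituent. And the right side? Two molecules: `Cn1[cH:6][cH:7][c:2](-c2cccnc2)[cH:4]1`, a pyrrole, and dihydrogen, `[H][H]`. Which bonds are gone? H6-C6 breaks, and C4-H4 breaks. Which bond is new? H6-H4 forms, and it joins the two hydrogens from C6 and C4. With the bonds of the product ring written out, C6-C7 rises to a double bond, C2-C4 rises to a double bond, and C7-C2 drops to a single bond. C6 and C4 each end with one hydrogen.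

Both reaction energies are taken between the separate, relaxed molecules of the two sides, the reactant side's energy being taken off the product side's; the class is one in which one molecule becomes two; energies, geometries and harmonic frequencies alike come from B3LYP-D3(BJ)/def2-SVP, gas phase; free energies are for ideal gases at 298.15 K, each species at 1 atm. In electronic energy the reaction energy is 4.3 kcal/mol, in free energy -10.6 kcal/mol: this step's correction comes to -14.9 kcal/mol. By itself the entropy term is -9.1 kcal/mol: each of the two products has translation and rotation of its own, where the one reactant had a single share; the rest of the correction, -5.8 kcal/mol, is zero-point energy and thermal enthalpy. Leaving the class aside and counting all 8,144 computed steps in which one molecule becomes two, none larger than 24 non-hydrogen atoms, the middle one of the corrections is -15.1 kcal/mol; four in five stay between -17.1 kcal/mol and -13.3 kcal/mol; so a step of no known class is estimated by its electronic reaction energy less 15.1 kcal/mol, with 2.0 kcal/mol as the margin. That margin comes from the steps counted, most of which lose a small molecule, and does not hold for every class: many steps that split a molecule take off about 18 kcal/mol. Narrowed to this class (210 counted steps) the median correction is -14.7 kcal/mol and four in five fall between -15.8 kcal/mol and -14.0 kcal/mol; this step lies inside that range. For a further step of the class: take 14.7 kcal/mol off its electronic reaction energy to obtain the one in free energy; margin 1.1 kcal/mol (how far that range reaches from its median); both margins are on the correction between the two kinds of energy, neither on the level's own error. On this step the coarser rule gives -10.8 kcal/mol against -10.6 kcal/mol computed: 0.2 kcal/mol apart, inside the coarser rule's margin of 2.0 kcal/mol. With the class known, 4.3 kcal/mol less 14.7 kcal/mol comes to -10.4 kcal/mol, which leaves 0.2 kcal/mol to the computed -10.6 kcal/mol, inside the class's margin of 1.1 kcal/mol; here the two rules come equally near.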